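`C[C:7](N)=[O:8].[H]/[N:4]=[CH:9]\N>>C[C:7]1(N)[O:8][NH:4][CH:9]1N`

As drawn, an acetamide with its carbonyl group meets a formamidine with its imine double bond, and the product is a ring of four atoms. Two bonds form: C7-C9 and O8-N4. C9-N4 drops to a single bond, and C7-O8 drops to a single bond.

For the names of the two molecules, partner A is `[H]/[N:4]=[CH:9]\N`, which bears N4 and C9, and partner B is `C[C:7](N)=[O:8]`, which bears C7 and O8. Where the path begins, the two partners lie side by side in one complex.

The Wiberg bond orders (IAO basis, at B3LYP-D3(BJ)/def2-SVP) of the bonds that change, each at the reactant end of the path, at the transition state and at the product end: C7-C9 0.00, 0.55, 0.93; O8-N4 0.01, 0.48, 0.96; C9-N4 1.81, 1.24, 0.95; C7-O8 1.66, 1.12, 0.90.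

The transition state has a single imaginary frequency of 1074i cm-1; of the stretching of the two forming bonds in that mode C7-C9 makes up the largest share, 68%.

C7 is the carbonyl carbon of partner B and carries a methyl group and an amino group beside O8; both of its reacting atoms must bend toward the imine. In the calculation, to reach its shape at the transition state partner B needs 37.5 kcal/mol of electronic energy and partner A 20.9 kcal/mol at B3LYP-D3(BJ)/def2-SVP in the gas phase: the larger part of the distortion is partner B's. Between the carbonyl group and the imine group the computation finds an electronic interaction energy of 33.7 kcal/mol between the two distorted partners at the transition state at B3LYP-D3(BJ)/def2-SVP in the gas phase.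

The IAO charges on the labelled atoms, at B3LYP-D3(BJ)/def2-SVP, in e, again at the reactant end of the path, the transition state and the product end: C9 0.14, 0.03, 0.08; N4 -0.53, -0.27, -0.26; O8 -0.51, -0.55, -0.37; C7 0.45, 0.40, 0.31.

C9 is the imine carbon of partner A, bonded to one hydrogen and to the amino group. According to the calculation, the largest shift toward negative charge among the labelled atoms on the way to the transition state is C9's: 0.11 e.

N4 is the imine nitrogen, which bears one hydrogen and ends up next to O8 in the ring. At this nitrogen, the largest shift toward positive charge among the labelled atoms on the way to the transition state is N4's: 0.26 e.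

Added up over the changing bonds that end at one atom, the Wiberg orders at the reactant end of the path, at the transition state and at the product end come to: C9 (C7-C9 and C9-N4): 1.81, 1.79, 1.88, the same within 0.10 at all three; N4 (O8-N4 and C9-N4): 1.82, 1.72, 1.91, lowest at the transition state.

Closing the ring of C7, O8, N4 and C9 comes with a barrier of 95.8 kcal/mol in electronic energy above the separated molecules at ωB97M-V/def2-TZVP//B3LYP-D3(BJ)/def2-SVP in the gas phase.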